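`CS[C:3](=[S:1])[O:5][C@@:8]1(c2ccc(C#N)cc2)CC[CH2:2]1`

H2-S1, H2-C2 and C8-O5: those are the three bonds to track in this step, `CS[C:3](=[S:1])[O:5][C@@:8]1(c2ccc(C#N)cc2)CC[CH2:2]1>>CS[C:3]([SH:1])=[O:5].N#Cc1ccc([C:8]2=[CH:2]CC2)cc1`. As drawn, from left to right, this step is a Chugaev elimination.

Left side, one molecule: `CS[C:3](=[S:1])[O:5][C:8]1(c2ccc(C#N)cc2)CC[CH2:2]1`. C3 is a thiocarbonyl carbon, double-bonded to S1, single-bonded to O5, and carrying a methylthio group. O5 links C3 to C8, which belongs to a cyclobutane ring. C8 also carries a phenyl ring with a cyano group in the para position. C2 is the ring methylene next to C8, and H2 is one of its two hydrogens. Two further methylene carbons complete the ring of four atoms, with C2 and C8 as the neighbouring pair.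

The right side holds two molecules. One is `CS[C:3](=[O:5])[SH:1]`. There H2-S1 forms, O5-C3 rises to a double bond and C3-S1 drops to a single bond. C3 ends up as a carbonyl carbon bearing the methylthio group and S1, with the former H2 on S1. The other molecule is `N#Cc1ccc([C:8]2=[CH:2]CC2)cc1`, a cyclobutene with the cyanophenyl ring on C8. For this one, H2-C2 breaks, C8-O5 breaks, and C2-C8 rises to a double bond. C2 is left with one hydrogen. H2 passes from C2 to S1, and at the transition state the reacting atoms form a ring of six atoms: S1, C3, O5, C8, C2 and H2.

The comparison is of electronic energies in the gas phase; the geometries come from B3LYP-D3(BJ)/def2-SVP and stay the same at both levels; by reaction energy is meant the difference between the separate, relaxed molecules of the two sides. For this step the calculation gives a reaction energy of 10.9 kcal/mol at M06-2X/def2-TZVP and of 11.7 kcal/mol at ωB97M-V/def2-TZVP, a shift of +0.8 kcal/mol. In this class, with 148 steps counted, the median shift is -0.8 kcal/mol and eight of ten fall between -1.5 kcal/mol and -0.3 kcal/mol; this step is among those counted and lies over that span. On a further step of the class, the reaction energy at ωB97M-V/def2-TZVP is estimated as the one at M06-2X/def2-TZVP less 0.8 kcal/mol, allowing 0.7 kcal/mol, that span's farthest reach from its median; such a margin covers the move from one level to the other and says nothing of the error left at the second. Applied to this step, the rule turns 10.9 kcal/mol into 10.1 kcal/mol (less 0.8 kcal/mol); the calculation at ωB97M-V/def2-TZVP has 11.7 kcal/mol, 1.6 kcal/mol away, outside the margin.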